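I begin with what the forecaster could see: the structures, the bonds that change, the level and the medium. It could see no number from the calculation, neither an energy nor a length. I take the same view. The step as drawn is `c1ccc([C:5]([CH:2]=[C:8]=[O:7])=[O:9])cc1.C[C:6]#[C:3]C>>C[c:6]1[o:9][c:5](-c2ccccc2)[cH:2][c:8](=[O:7])[c:3]1C`.

As drawn, from left to right, this step is a [4+2] cycloaddition of an alpha-oxoketene with an alkyne to a 4H-pyran-4-one. Partner A is `[O:7]=[C:8]=[CH:2][C:5](=[O:9])c1ccccc1`, which bears C2, C5, O7, C8 and O9, and partner B is `C[C:6]#[C:3]C`, which bears C3 and C6.

I read the drawing atom by atom. In partner A, C5 carries the phenyl ring and the carbonyl oxygen O9, and C2 links C5 to C8. C8 is the central carbon of the ketene unit, and O7 is bonded to it. In partner B, C3 and C6 are joined by the triple bond, and each carries a methyl group. Two bonds form: O9-C6 and C8-C3. The product has a six-membered ring with one oxygen in it. O7 stays outside that ring as a carbonyl oxygen.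

Now the forecaster's reasoning. The forecaster pictured O9, C5, C2 and C8 as a four-atom unit. The forecaster reasoned that the two ends of that unit were very unequal. It expected C8 to be strongly electrophilic and to reach out to C3 first. O9 should be a weak nucleophile toward C6, and that bond should form late and long. It guessed a length for each forming bond, with O9-C6 expected to be the longer contact. The forecaster reasoned that the alkyne was unactivated and would have to bend during ring closure, so real activation would be needed. It guessed a figure for the barrier above the complex of the two partners. The forecaster concluded that the transition state would be central, since one bond would be advanced and the other would have barely begun.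

I turn to the calculation and go to the saddle point itself. It comes with a single imaginary frequency of 331i cm-1.

At the oxygen end the optimised structure has O9-C6 measuring 2.38 Å at the transition state. The forecast of 2.60 Å for O9-C6 was 0.22 Å too long. At the carbon end the same structure has C8-C3 measuring 1.88 Å. The forecast of 2.10 Å for C8-C3 was 0.22 Å too long. The closed ring carries O9-C6 measuring 1.37 Å at the product end of the path and C8-C3 measuring 1.48 Å.

I need a second measure. By bond order is meant the Wiberg bond order in the IAO basis, by charge the IAO charge, at B3LYP-D3(BJ)/def2-SVP. The saddle point carries O9-C6 with a bond order of 0.11 at the transition state and C8-C3 with a bond order of 0.46. I take one look at the old bonds as well. There I find C6-C3 with a bond order of 2.31 and O7-C8 with a bond order of 1.83. Back to the new bonds. O9-C6 has made 10% of its change in bond order, and C8-C3 has made 44% of its change in bond order. On average the two forming bonds stand at 27% of their change in bond order. The blind forecast that the transition state would be central does not hold: the transition state is early.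

What about the sequence? Along the path C8-C3 changes before O9-C6. The path runs in one stage. The motion at the saddle point tells its own part. O9-C6 makes up 15% of the stretching of the two forming bonds in the imaginary mode, and C8-C3 makes up 85% of the stretching of the two forming bonds in the imaginary mode. The calculation adds a synchronicity of 0.38 at the transition state.

Which way does charge go? The gap from the HOMO of partner A to the LUMO of partner B at B3LYP-D3(BJ)/def2-SVP, 8.7 eV, is larger than the gap from the HOMO of partner B to the LUMO of partner A at B3LYP-D3(BJ)/def2-SVP, 4.9 eV. Partner B has given up 0.31 e of charge at the transition state, and partner A has taken up 0.31 e of charge at the transition state.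

Last comes the energy. Energies are given in electronic energy at ωB97M-V/def2-TZVP//B3LYP-D3(BJ)/def2-SVP in the gas phase, unless something else is named, and a barrier is counted from the complex of the two partners. Distortion has its price. The electronic distortion energy of partner B at B3LYP-D3(BJ)/def2-SVP in the gas phase, 12.6 kcal/mol, is smaller than that of partner A, 24.6 kcal/mol. Against that price stands an electronic interaction energy of -23.7 kcal/mol between the two distorted partners at the transition state at B3LYP-D3(BJ)/def2-SVP in the gas phase. For the whole step I note a -51.4 kcal/mol reaction energy in electronic energy between the minima at the two ends of the path at ωB97M-V/def2-TZVP//B3LYP-D3(BJ)/def2-SVP in the gas phase.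

Now the climb, and I check it at other settings. One setting gives a barrier in electronic energy above the complex of the two partners at M06-2X/def2-TZVP//B3LYP-D3(BJ)/def2-SVP in the gas phase that comes to 25.5 kcal/mol. Another gives a barrier in electronic energy above the complex of the two partners at ωB97X-D/6-311+G(d,p)//B3LYP-D3(BJ)/def2-SVP in the gas phase that comes to 24.3 kcal/mol. The value I carry is a barrier in electronic energy above the complex of the two partners at ωB97M-V/def2-TZVP//B3LYP-D3(BJ)/def2-SVP in the gas phase that comes to 25.0 kcal/mol. The blind forecast of 22.0 kcal/mol for the barrier in electronic energy above the complex of the two partners at ωB97M-V/def2-TZVP//B3LYP-D3(BJ)/def2-SVP in the gas phase was 3.0 kcal/mol too low.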